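The question is which bonds change in the step `O=C1C[NH:2][CH2:7][C@@H]1O>>O=C1C[NH2+:2][CH-:7][C@@H]1O`, what its barrier comes to in two kinds of calculation, and what carries over to a next step of its class. N2 carries one hydrogen and C7 carries two, one of them H7; the other ring neighbour of N2 is a methylene carbon next to the ketone carbonyl, and the other ring neighbour of C7 is the carbon that bears the hydroxyl group, itself also next to that carbonyl. The bonds that change in this step: a hydrogen-nitrogen bond forms and a carbon-hydrogen bond breaks; the members of its class, steps that start from one molecule, drawn from two public data sets and recomputed here, share this pattern. Membership goes by the changing bonds and by which of them share an atom, not by what else the molecule bears; the largest member has 9 non-hydrogen atoms. The reactant `O=C1C[NH:2][CH2:7][C@@H]1O` is a neutral five-membered ring with a ketone and a hydroxyl group on adjacent ring carbons, and the hydroxyl-bearing carbon is a stereocentre. H7 passes between two atoms that are directly bonded to each other: the C7-H7 bond breaks and the N2-H7 bond forms in the same step. The product `O=C1C[NH2+:2][CH-:7][C@@H]1O` is new at these two atoms: N2 now bears two hydrogens and a formal positive charge, and C7 bears one hydrogen and a formal negative charge. Both barriers are electronic energies in the gas phase, counted from the minimum at the reactant end of the path, on geometries from B3LYP-D3(BJ)/def2-SVP. The barrier of this step: 77.3 kcal/mol at M06-2X/def2-TZVP; 76.7 kcal/mol at ωB97M-V/def2-TZVP; the move, -0.6 kcal/mol. For that change the class's median is -1.2 kcal/mol over 223 steps computed alike; eight of ten lie between -2.5 kcal/mol and 0.0 kcal/mol; this step lies inside that span. The class's median move, -1.2 kcal/mol, is smaller than the allowance, so it is the allowance that counts; what carries over to a next step computed alike is the barrier at M06-2X/def2-TZVP plus the class's median, with an allowance of 1.3 kcal/mol, as an estimate of the barrier at ωB97M-V/def2-TZVP: in the class itself that held for eight of ten or more of the steps. Taken as it is, this step's barrier at M06-2X/def2-TZVP misses the one at ωB97M-V/def2-TZVP by 0.6 kcal/mol; with the median added the sum reads 76.1 kcal/mol and misses by 0.6 kcal/mol: within the allowance. This step is itself among the 223 steps counted.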